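Two bonds have to be made in `[CH:1]#[N+:3][S-:9].C1C[C:6](=[O:5])C1>>C1C[C:6]2(C1)[S:9][N:3]=[CH:1][O:5]2`, C1-O5 and S9-C6, and no link between two atoms has to be broken. As drawn, from left to right, this step is a 1,3-dipolar cycloaddition of a nitrile sulfide to a carbonyl group. The nitrile sulfide is a chain of three heavy atoms: C1 carries the one hydrogen and is triply bonded to N3, which bears the formal positive charge, and S9 at the far end bears the formal negative charge. Its partner is cyclobutanone, a ketone in a four-membered ring, with the carbonyl carbon C6 doubly bonded to O5 and flanked by two ring methylene groups. O5-C6 drops to a single bond, C1-N3 ends as a double bond, and both formal charges are gone. The product is a five-membered ring of C1, N3, S9, C6 and O5, with C6 as the spiro atom shared with the four-membered carbocycle. Barriers are told in electronic energy, at B3LYP-D3(BJ)/def2-SVP; every structure stays as optimised in the gas phase; a solvent model changes the energy alone; the zero of every barrier is the separated molecules. This step's barrier stands at 6.5 kcal/mol in the gas phase and at 8.8 kcal/mol in a conductor-like polarizable continuum model of toluene: a change of +2.3 kcal/mol. Across the 52 steps counted in this class, a median shift of +1.9 kcal/mol is found, and a span of +1.2 kcal/mol to +2.7 kcal/mol for eight of ten; this step is one of the counted; it lies within that span. For a further step that belongs to this class, the barrier in the gas phase plus 1.9 kcal/mol serves as the estimate of the one in the conductor-like model of toluene, the margin being 0.8 kcal/mol (so far does the span reach from its median); the margin tells how well the one medium's barrier can stand in for the other's, nothing on the continuum model's accuracy. With this step's own numbers the rule reads 6.5 kcal/mol plus 1.9 kcal/mol, or 8.4 kcal/mol, while the conductor-like model of toluene gives 8.8 kcal/mol, so that 0.4 kcal/mol lies between the two, inside the margin; the barrier in the gas phase, left as it is, lies 2.3 kcal/mol from the value computed in the conductor-like model of toluene.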